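The forecaster could see the two drawn molecules, the list of bonds that change, the shape given for the transition state and the method to be used; it could see no energy, no distance and no bond order from the calculation. As drawn, partner A is `[CH2:3]=[CH:8][C:1](=[CH2:2])C`, which bears C1, C2, C3 and C8, and partner B is `O=C/[CH:9]=[CH:6]/C(F)(F)F`, which bears C6 and C9. In partner A a methyl group stands on C1, and C2 and C3 are the two methylene ends of the four-carbon chain. In partner B the aldehyde group is attached to C9 and the trifluoromethyl group to C6. Two new bonds, C3-C6 and C2-C9, close a cyclohexene ring, written in full as `C[C:1]([CH:8]=[CH2:3])=[CH2:2].O=C/[CH:9]=[CH:6]/C(F)(F)F>>C[C:1]1=[CH:8][CH2:3][C@H:6](C(F)(F)F)[C@@H:9](C=O)[CH2:2]1`. In the drawn product C8-C1 rises to a double bond, while C1-C2, C3-C8 and C6-C9 drop to single bonds. The reacting atoms form a ring of six at the saddle point, in the exo arrangement with the aldehyde carbonyl group s-cis to the reacting C6-C9 double bond.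

The forecaster reasoned that the methyl group on C1 pushes electron density toward C3, which is probably mistaken, as a methyl group there pushes density mainly toward C2. It reasoned that both groups on partner B pull density out of the double bond, and that the aldehyde group makes C6 the site that would be attacked most readily. From this pairing the forecaster expected unequal new bonds at the saddle point, with C3-C6 as the tighter contact. It thought that the trifluoromethyl group on C6 would resist a close approach, so the contact at C6 should stay somewhat stretched. For the barrier the forecaster argued that the substituents on both partners should make the reaction easier than that of an unsubstituted pair, and that the exo arrangement and the substituent at C6 would add something back. The forecaster judged that both new bonds would still be long compared with finished single bonds, so it expected a transition state of central position.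

The optimised saddle point carries a single imaginary frequency of 387i cm-1, and the path runs in one stage. The geometry comes next, beginning with the contact at the trifluoromethyl-bearing carbon: the structure has C3-C6 at 2.10 Å at the transition state. The forecast of 2.15 Å for C3-C6 was 0.05 Å too long, which counts as a hit. At the other end of the ring, next to the aldehyde group, the distance found is C2-C9 at 2.49 Å. For this second contact, the forecast of 2.35 Å for C2-C9 was 0.14 Å too short, which counts as a hit. Both distances can be set against the finished ring, which has C3-C6 at 1.55 Å at the product end of the path and C2-C9 at 1.55 Å.

The frontier orbitals of the separate molecules say which way charge moves: the gap from the HOMO of partner A to the LUMO of partner B at B3LYP-D3(BJ)/def2-SVP, 3.6 eV, is smaller than the gap from the HOMO of partner B to the LUMO of partner A at B3LYP-D3(BJ)/def2-SVP, 7.0 eV. A word on definitions is needed here: the bond orders are of Wiberg's kind, in the IAO basis and the charges are IAO charges, at B3LYP-D3(BJ)/def2-SVP. By that count partner A has given up 0.19 e of charge at the transition state.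

The energy is the next question, and its convention must be fixed: unless something else is named, an energy here is an enthalpy at ωB97M-V/def2-TZVP on geometries from B3LYP-D3(BJ)/def2-SVP in the gas phase, and a barrier is counted from the separated molecules. The climb to the saddle point comes out as a 15.1 kcal/mol barrier in enthalpy above the separated molecules at ωB97M-V/def2-TZVP//B3LYP-D3(BJ)/def2-SVP in the gas phase. On the height of the climb, the blind forecast of 17.0 kcal/mol for the barrier in enthalpy above the separated molecules at ωB97M-V/def2-TZVP//B3LYP-D3(BJ)/def2-SVP in the gas phase was 1.9 kcal/mol too high, which counts as a hit. The ring closure as a whole has a reaction energy of -46.6 kcal/mol in enthalpy between the separate, relaxed molecules of the two sides at ωB97M-V/def2-TZVP//B3LYP-D3(BJ)/def2-SVP in the gas phase.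

What remains is how far along the saddle point lies. In terms of bond order, C3-C6 has made 42% of its change in bond order at the transition state, while C2-C9 has made 25% of its change in bond order. On average the two forming bonds stand at 34% of their change in bond order. As to where that places the saddle point on the path, the blind forecast that the transition state would be central does not hold: the saddle point is early.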